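`[CH3:9][OH:4].Clc1ccc([N:5]=[CH2:1])cc1>>[CH2:9]=[O:4].Clc1ccc([NH:5][CH3:1])cc1`

`[CH3:9][OH:4].Fc1ccccc1[N:5]=[CH2:1]>>[CH2:9]=[O:4].Fc1ccccc1[NH:5][CH3:1]`

One class holds both reactions shown: taken from left to right as drawn, either one is an uncatalysed transfer of two hydrogens from an alcohol to an imine.

Both reactions start from the same alcohol, in which C9 bears H9 and O4 bears H4, and both give the same carbonyl compound, formaldehyde, built from C9 and O4. The imine on the left-hand side of the 4-chlorophenyl member and that of the 2-fluorophenyl member each have a methylene end, C1, doubly bonded to N5, and N5 carries an aromatic ring. The right-hand side of each member holds a secondary amine, in which N5 bears the former H4, a methyl group built from C1 and the former H9, and the same ring. In both reactions, H9-C1 forms and H4-N5 forms; the left-hand side has neither bond. H9-C9 breaks and O4-H4 breaks; the right-hand side has neither bond. C9-O4 rises to a double bond, and C1-N5 drops to a single bond. The one group changed is the ring on N5: 4-chlorophenyl in the 4-chlorophenyl member, 2-fluorophenyl in the 2-fluorophenyl member. On both sides of each reaction this group sits directly on N5, an atom whose bonds change. The chlorine stands on the ring carbon opposite the one bonded to N5, and the fluorine stands on the ring carbon adjacent to it.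

What is compared throughout is the reaction energy at B3LYP-D3(BJ)/def2-SVP in the gas phase; the four numbers rest on the structures optimised at B3LYP-D3(BJ)/def2-SVP, on which the harmonic frequencies are computed at the same level; right-hand side less left-hand side, taken between the separate, relaxed molecules of the two sides: that is either member's reaction energy; which member has the lower, that is the more negative, reaction energy is said only for differences above 1.0 kcal/mol; the conditions behind a free energy are an ideal gas at 1 atm for each molecule, and 298.15 K. The 4-chlorophenyl member has a reaction energy of -9.2 kcal/mol in electronic energy, the 2-fluorophenyl member one of -10.9 kcal/mol, so that the 2-fluorophenyl member lies 1.7 kcal/mol lower. In free energy the reaction energy of the 4-chlorophenyl member is -9.1 kcal/mol and that of the 2-fluorophenyl member -10.8 kcal/mol; the 2-fluorophenyl member's reaction energy is the lower of the two, by 1.7 kcal/mol. On paper, the 2-fluorophenyl member's reaction forwards and the 4-chlorophenyl member's backwards add up to an exchange, whose energy is the 2-fluorophenyl member's reaction energy less the 4-chlorophenyl member's. From electronic energy to free energy, +0.1 kcal/mol is the shift of the 4-chlorophenyl member's reaction energy and +0.1 kcal/mol that of the 2-fluorophenyl member's: the difference stays at -1.7 kcal/mol, the same to the tenth. For 133 pairs from 123 reactions of the class, signs aside, the median is 0.5 kcal/mol for a reaction energy's shift and 0.3 kcal/mol for a difference's change, and 0.8 kcal/mol bounds the change in eight pairs out of ten; ranking is possible in electronic energy for 91 pairs: in free energy the ranking comes out the same in 87, opposite in none, too close to call in 4; this pair was itself counted. For one more pair from the class, the difference in electronic energy is kept as the estimate in free energy, with 0.8 kcal/mol either way covering eight cases out of ten; of the 91 ranked pairs the ranking survives in 87; one reaction energy alone shifts by 0.5 kcal/mol in the median, more than the 0.3 kcal/mol of a difference but short of double; what is measured is the change of the kind of energy, not the error of the harmonic treatment. The rule holds exactly here: the difference is the same to the tenth at both settings; and the 2-fluorophenyl member keeps the lower reaction energy from electronic energy to free energy.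

How often such an estimate holds was counted on some computed cases of the class; for further cases it may hold less often.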